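What can be read off the drawing before any number is asked for? The reactant `C[C@@:1]1([O:4][CH:5]=O)O[C:3]1(C)C` is an epoxide, a ring of three atoms made of C1, C3 and an oxygen. C1 carries a methyl group and, through O4, a formyl group whose carbon is C5. C3 carries two methyl groups. The product `C[C:1](O[C:3](C)(C)[CH:5]=O)=[O:4]` has no ring. There the former ring oxygen bridges C1 and C3, the formyl carbon C5 sits on C3, and O4 is the carbonyl oxygen on C1.

Which bonds must change between these two drawings? C3-C1 breaks and C5-O4 breaks. C3-C5 forms. C1-O4, drawn single in the reactant, rises to a double bond in the product. The four reacting atoms C1, C3, C5 and O4 make up a ring of four atoms at the transition state.

What would one expect from the structures alone? The forecaster pictured the electrons of the ring carbon-carbon bond going over to the formyl carbon, which it thought electrophilic on account of its carbonyl group. It reasoned that the bond from C5 to O4 would loosen in response and that O4 would give electron density back to C1. The forecaster expected the attack on the formyl carbon to be like an addition to a carbonyl group, so the new carbon-carbon bond should be further along than the breaking carbon-oxygen bond, which it expected to be stretched only moderately. On the barrier, the forecaster argued that breaking a carbon-carbon bond without polar help should cost energy, and that the opening of the epoxide and the gain of an ester and an aldehyde should take some of that cost back.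

How long are the three bonds at the saddle point? The calculation gives lengths of 1.81 Å for C3-C1 and 1.76 Å for C5-O4 and 2.13 Å for C3-C5 at the transition state. On the breaking carbon-oxygen bond: the forecast of 1.60 Å for C5-O4 is 0.16 Å shorter than the calculated value. On the forming carbon-carbon bond: the forecast of 2.00 Å for C3-C5 is 0.13 Å shorter than the calculated value and counts as a hit.

A length alone does not say how far a bond has changed, and a second yardstick is needed: the bond orders are of Wiberg's kind, in the IAO basis and the charges are IAO charges, at B3LYP-D3(BJ)/def2-SVP on the data set's geometries. On the two breaking bonds the calculation finds that C3-C1 has made 56% of its change in bond order at the transition state, and C5-O4 has made 59% of its change in bond order. For the forming bond, C3-C5 has made 34% of its change in bond order. On the pair at the formyl carbon: the blind forecast that C3-C5 would be further along than C5-O4 at the transition state does not hold: at the transition state, C3-C5 is less advanced than C5-O4. What of the fourth bond, the one that gains double-bond character in the drawing? The calculation gives a C1-O4 bond order of 1.19 at the transition state. Where is the charge among the four reacting atoms? The calculation puts 0.52 e on C1 and -0.49 e on O4, next to 0.32 e on C5. Which side does the saddle point look like? By the calculated bond orders, on average the three forming and breaking bonds stand at 50% of their change in bond order, and the saddle point is central.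

Only now does the question of height come up, and it needs a convention: what follows is electronic energy at B3LYP-D3/TZVP in the gas phase wherever nothing else is named, with each barrier counted from the reactant as the data set optimised it on its own. Bond orders and charges are ours, at B3LYP-D3(BJ)/def2-SVP on the geometries of the RGD1 data set; the energies are that set's own, at B3LYP-D3/TZVP; the set assigned the saddle point to this reaction with a trained classifier, and it reports no path followed from it at a DFT level. The data set lists this step in the opposite direction: the side told here as the reactant is the one that it lists as the product, and the barrier told here is counted from the data set's own energies of the saddle point and of that side.

How high is the climb? The calculation gives a barrier in electronic energy at B3LYP-D3/TZVP in the gas phase (above the reactant as the data set optimised it on its own) that comes to 62.4 kcal/mol. On this barrier: the blind forecast of 39.0 kcal/mol for the barrier in electronic energy at B3LYP-D3/TZVP in the gas phase (above the reactant as the data set optimised it on its own) lies 23.4 kcal/mol under the calculated value. How do the two sides compare? The calculation gives a reaction energy of -21.2 kcal/mol in electronic energy at B3LYP-D3/TZVP in the gas phase (between the molecules of the two sides, each as the data set optimised it on its own). And the way back? For the back reaction the calculation gives an 83.6 kcal/mol reverse barrier in electronic energy at B3LYP-D3/TZVP in the gas phase (above the product as the data set optimised it on its own).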